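Shown `CCC(=O)c1ccc(-[c:9]2[n:2][n:8][n:7](C)[n:6]2)o1>>CCC(=O)c1ccc([C:9]#[N+:6][N-:7]C)o1.[N:2]#[N:8]`, the forecaster thought at once of a ring splitting in two. The step drawn here, read from left to right, is a loss of dinitrogen from a 2,5-disubstituted tetrazole to a nitrile imine. The ring is five-membered and holds C9, N2, N8, N7 and N6 in that sequence, one carbon and four nitrogens. The methyl group sits on N7. C9 carries a furan ring, and the furan's other carbon next to its oxygen bears a propanoyl group. Two bonds break, C9-N2 and N7-N8. N2 and N8 leave as dinitrogen, while C9, N6 and N7 remain joined as the chain of the nitrile imine, with the furan at one end and the methyl group at the other.

The forecaster reasoned that an aromatic ring would give way to a high-energy dipole. It argued that the furan with its acyl group should ease the barrier a little by conjugating with the new dipole. The methyl group on N7 was thought to help slightly at the negative end of that dipole. The loss of the ring's aromatic character was expected to dominate the height of the barrier all the same. The forecaster judged that the ring would be broken substantially before dinitrogen and the nitrile imine were complete, and it concluded that the transition state would be late. Both breaking bonds were expected to stand well beyond their reactant lengths. The forecaster expected C9-N2 to stretch more than N7-N8 because the aryl group should stabilise the charge that the carbon must develop.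

The account of the calculation can open with the geometry. The transition state of this step comes with a single imaginary frequency of 427i cm-1. For the carbon-nitrogen bond of the ring, the path sets out from C9-N2 at 1.36 Å at the reactant end of the path and arrives at C9-N2 at 1.81 Å at the transition state. The forecast of 2.10 Å for C9-N2 was 0.29 Å too long. For the nitrogen-nitrogen bond that opens, the optimised structures have N7-N8 at 1.33 Å at the reactant end of the path and N7-N8 at 2.14 Å at the transition state. The forecast of 1.95 Å for N7-N8 was 0.19 Å too short.

The next question is the height of this structure above the reactant. Barriers are counted from the reactant at its lowest located minimum; unless something else is named they are given in electronic energy, in the gas phase, at PBE0-D3(BJ)/def2-SVP//B3LYP-D3(BJ)/def2-SVP. Across the functionals and basis sets examined, keeping the structures of the saddle point and of the minima on both sides as B3LYP-D3(BJ)/def2-SVP gave them, the barrier in electronic energy above the reactant at its lowest located minimum in the gas phase is 44.0 kcal/mol at B3LYP-D3(BJ)/def2-SVP, 40.5 kcal/mol at B3LYP-D3(BJ)/def2-TZVP, 51.4 kcal/mol at M06-2X/def2-TZVP, 52.3 kcal/mol at ωB97M-V/def2-TZVP and 53.0 kcal/mol at PBE0-D3(BJ)/def2-SVP. The blind forecast of 44.0 kcal/mol for the barrier in electronic energy above the reactant at its lowest located minimum at PBE0-D3(BJ)/def2-SVP//B3LYP-D3(BJ)/def2-SVP in the gas phase was 9.0 kcal/mol too low. Continuum treatments of the surroundings were applied as well. Going from the gas phase to the SMD (solvation model based on density) continuum model of toluene at B3LYP-D3(BJ)/def2-SVP, in electronic energy, raises the barrier, counted from the reactant at its lowest located minimum, by 2.9 kcal/mol. For the polar medium, going from the gas phase to the SMD (solvation model based on density) continuum model of acetonitrile at B3LYP-D3(BJ)/def2-SVP, in electronic energy, raises the barrier, counted from the reactant at its lowest located minimum, by 4.7 kcal/mol. The two ends of the step are separated by a reaction energy in electronic energy between the separate, relaxed molecules of the two sides at PBE0-D3(BJ)/def2-SVP//B3LYP-D3(BJ)/def2-SVP in the gas phase that comes to 35.3 kcal/mol.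

How far have the bonds come at the transition state? Bond orders are Wiberg bond orders in the IAO basis and charges are IAO charges, at B3LYP-D3(BJ)/def2-SVP. The bond order of N7-N8 at the transition state, 0.34, is smaller than that of C9-N2, 0.52. The same structure also carries a C9-N6 bond order of 1.81 at the transition state, an N8-N2 bond order of 2.51 and an N6-N7 bond order of 1.45. The motion across the barrier can be divided between the two breaking bonds: C9-N2 makes up 79% of the stretching of the two breaking bonds in the imaginary mode, and N7-N8 makes up 21% of the stretching of the two breaking bonds in the imaginary mode. The atoms at the two cleavage sites can be followed through their charges. On the methyl-bearing nitrogen the calculation has a charge of 0.15 e on N7 at the reactant end of the path and a charge of -0.15 e on N7 at the transition state. On the nitrogen that parts from carbon it has a charge of -0.21 e on N2 at the reactant end of the path and a charge of -0.06 e on N2 at the transition state. Along the path the bonds change in one stage, and the calculation assigns a synchronicity of 0.90 at the transition state. Measured by bond order, C9-N2 stands at 61% of its change in bond order at the transition state, and N7-N8 stands at 74% of its change in bond order. On average the two breaking bonds stand at 68% of their change in bond order. The blind forecast that the transition state would be late holds: this is a late transition state. For steps of this kind the more reliable ωB97M-V/def2-TZVP puts the reaction energy about 9 kcal/mol lower than PBE0-D3(BJ)/def2-SVP does, which would make it about +26 kcal/mol for this step.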